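Two bonds have to be made in `CC(C)/[CH:8]=[S+:6]/[O-:7].FC(F)(F)C(F)(F)[CH:2]=[CH2:4]>>CC(C)[C@H:8]1[S:6][O:7][CH2:4][C@@H:2]1C(F)(F)C(F)(F)F`: the new bonds C8-C2 and O7-C4. Two bonds drawn double are affected as well: C8-S6 drops to a single bond, and C2-C4 drops to a single bond. S6-O7 is drawn as a single bond on both sides of the arrow, with S6 carrying a formal positive charge and O7 a formal negative charge in the sulfur-bearing partner. The product is drawn with no formal charges. Every atom of both partners stays in the product.

Start from the sulfur-bearing partner: it offers a chain of three atoms, C8, S6 and O7, and the two ends of that chain, C8 and O7, are the atoms that take up new bonds. C8 carries one hydrogen and the isopropyl group. The other partner offers two atoms: C2, which carries one hydrogen and the pentafluoroethyl group, and C4, a methylene end. Joining the two ends of the chain to these two atoms closes a saturated ring of five atoms, read round as C8, S6, O7, C4, C2 and back to C8. The drawn orientation is specific: the substituted carbon C2 is joined to C8, and the methylene end C4 is joined to O7. The isopropyl group and the pentafluoroethyl group therefore stand on neighbouring ring atoms, and S6 is the ring atom joining C8 to O7. C8 and C2 are stereocentres in the product, each drawn with a defined configuration and each keeping its hydrogen. All of these changes belong to the same step, with one saddle point between the complex of the partners and the product. At that saddle point the reacting atoms form a ring of five atoms, and the arrangement is exo.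

No structure was relaxed in a solvent: each number there rests on single points at the gas-phase geometries and is set against the gas phase; energies are electronic, at B3LYP-D3(BJ)/def2-SVP, the barrier counted from the complex of the two partners; 0.5 kcal/mol or less counts as about the same. The calculation gives the step a barrier of 14.5 kcal/mol in the gas phase. For acetonitrile, the conductor-like model raises the barrier by 0.6 kcal/mol; SMD raises it by 0.1 kcal/mol: the second counts as about the same as in the gas phase. For toluene, the conductor-like model raises the barrier by 0.3 kcal/mol; SMD raises it by 0.1 kcal/mol: both count as about the same as in the gas phase. Acetonitrile and toluene leave the barrier about where the other does, 0.3 kcal/mol apart, both in the conductor-like model. Charges are IAO charges. The labelled atoms are C8, S6 and O7 of the sulfur-bearing partner and C2 and C4 of the other partner; at them C8-C2 forms, O7-C4 forms, C8-S6 drops to a single bond, C2-C4 drops to a single bond, and S6-O7 is drawn as a single bond on both sides. At the transition state the labelled atoms bear 0.47 e less charge, signs aside, than at the reactant end of the path. Of every 100 steps computed alike whose labelled atoms bear over 0.10 e less charge, signs aside, at the transition state, acetonitrile in the conductor-like model lowers the barrier in 31, leaves it about the same in 36 and raises it in 33: this step is one of the 33 with the higher barrier; in SMD acetonitrile leaves this step's barrier about the same. The def2-SVP basis is too small for the bonds of oxidised sulfur. This step's gas-phase barrier is better taken from ωB97M-V/def2-TZVP, which on the same geometries gives 23.2 kcal/mol.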